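Which bonds have to be made and broken in `C[Si](C)(C)[C:3]1=[CH:6][O:1][C@H:8]1C>>C[Si](C)(C)/[C:3](=[CH:8]/C)[CH:6]=[O:1]`? O1-C8 breaks, and three further bonds change their order between atoms that are already joined. As drawn, from left to right, this step is a four-electron ring opening of a 2H-oxete.

What is the reactant? The reactant `C[Si](C)(C)[C:3]1=[CH:6][O:1][C@H:8]1C` is a ring of four atoms. O1 is joined to C6 and to C8, and C3 is joined to C6 and to C8. The one double bond of the ring lies between C3 and C6, so O1 carries a vinylic carbon on one side and a saturated carbon on the other.

What sits at each ring atom? C3 bears the trimethylsilyl group and has no hydrogen. C6 bears one hydrogen. C8 bears one hydrogen and a methyl group, and it is the one stereocentre of the reactant. O1 bears nothing beyond its two ring bonds.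

Which ring bond is lost? O1-C8 is the bond that breaks, so the ring opens between the oxygen and the saturated carbon. The chain C8, C3, C6, O1 stays connected, and no atom enters or leaves: reactant and product are isomers.

What is new in the product? The product `C/[CH:8]=[C:3](\[CH:6]=[O:1])[Si](C)(C)C` is an open-chain unsaturated aldehyde. O1-C6 rises to a double bond, which makes C6 the aldehyde carbon, with its hydrogen. C3-C8 rises to a double bond, and C8 now bears its hydrogen and methyl group as an alkene carbon, with the stereocentre gone. C3 keeps the trimethylsilyl group, and C6-C3 drops to a single bond.

Electronic energies in the gas phase, barriers from the reactant at its lowest located minimum; both levels on geometries from B3LYP-D3(BJ)/def2-SVP. 27.8 kcal/mol at B3LYP-D3(BJ)/def2-SVP, 31.0 kcal/mol at ωB97M-V/def2-TZVP: this step's barrier moves by +3.2 kcal/mol between the two. Its class, 206 steps computed alike, has a median of +3.3 kcal/mol for that change, with eight of ten from +2.5 kcal/mol to +4.7 kcal/mol: this step lies inside that span. The barrier at B3LYP-D3(BJ)/def2-SVP with the class's median added came within 1.4 kcal/mol of the barrier at ωB97M-V/def2-TZVP in eight of ten or more of these steps: allow for as much on a next step of the class. Tried on this step: 31.1 kcal/mol expected, 31.0 kcal/mol found at ωB97M-V/def2-TZVP: off by 0.1 kcal/mol, inside the allowance.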